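How close can somebody get to the barrier and the transition state of this step from the structures alone?

Let us start with what the forecaster had in front of it. It could see the drawn structures and the bonds that change, and it could see no number from the calculation. This is the step it saw: `C[N:3]=[N+:8]=[N-:5].C1C[CH:1]=[C:6](C2OCCO2)C1>>C[N:3]1[N:8]=[N:5][C@:6]2(C3OCCO3)CCC[C@H:1]12`.

The step drawn here, read from left to right, is a 1,3-dipolar cycloaddition of an azide to an alkene.

Partner A is `C[N:3]=[N+:8]=[N-:5]`, which bears N3, N5 and N8, and partner B is `[CH:1]1=[C:6](C2OCCO2)CCC1`, which bears C1 and C6. Partner A is a chain of three nitrogens, with a methyl group on N3, N8 in the middle and N5 at the free end. Partner B has a ring of five carbons with one double bond, and the cyclic acetal group stands on one of its two alkene carbons. That carbon is C6, and C1 bears one hydrogen. N3-C1 and N5-C6 are the two bonds that form, and C1-C6 and N3-N8 each drop to a single bond.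

Now follow the forecaster's thinking. The forecaster reasoned that the acetal group on C6 would stand in the way of N5. It expected N3-C1, at the open carbon, to be the shorter bond at the transition state, and it expected N5-C6 to trail. The forecaster judged that this pairing of an alkene with an alkyl azide should be slow. The barrier would have to pay for bending the azide and pyramidalising C1 and C6. A further cost was expected for tying two molecules into one rigid ring. The forecaster reasoned that both new bonds would still be long while the geometry would already be bent toward the bicycle, so it judged that the transition state would be central.

Now we can turn to the calculation, and energies need one convention first: unless something else is named, barriers are counted from the complex of the two partners and given in free energy (harmonic, 1 M), in the gas phase, at PBE0-D3(BJ)/def2-TZVP//B3LYP-D3(BJ)/def2-SVP. The step as a whole comes to a -24.2 kcal/mol reaction energy at PBE0-D3(BJ)/def2-TZVP//B3LYP-D3(BJ)/def2-SVP in the gas phase, in free energy (harmonic, 1 M), between the minima at the two ends of the path. For the climb, one set of structures, the saddle point and the minima on both sides as optimised at B3LYP-D3(BJ)/def2-SVP, gives a barrier in free energy (harmonic, 1 M) above the complex of the two partners in the gas phase of 21.6 kcal/mol at B3LYP-D3(BJ)/def2-SVP, 23.7 kcal/mol at B3LYP-D3(BJ)/def2-TZVP, 24.8 kcal/mol at ωB97M-V/def2-TZVP, 25.4 kcal/mol at ωB97X-D/6-311+G(d,p) and 22.8 kcal/mol at PBE0-D3(BJ)/def2-TZVP. The blind forecast of 27.0 kcal/mol for the barrier in free energy (harmonic, 1 M) above the complex of the two partners at PBE0-D3(BJ)/def2-TZVP//B3LYP-D3(BJ)/def2-SVP in the gas phase proved 4.2 kcal/mol too high.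

Next comes the price of reaching the shape of the saddle point. The electronic distortion energy of partner B at B3LYP-D3(BJ)/def2-SVP in the gas phase, 8.1 kcal/mol, is smaller than that of partner A, 20.0 kcal/mol. The two partners then meet with an electronic interaction energy of -16.8 kcal/mol between the two distorted partners at the transition state at B3LYP-D3(BJ)/def2-SVP in the gas phase.

Let us look at the geometry of the saddle point, one new bond at a time. The optimised structure has an N3-C1 distance of 2.17 Å at the transition state. The forecast of 2.15 Å for N3-C1 proved 0.02 Å too short, which counts as a hit.

At the other end of the azide, the same structure shows an N5-C6 distance of 2.21 Å. The forecast of 2.35 Å for N5-C6 proved 0.14 Å too long, which counts as a hit.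

For comparison, the path ends with an N3-C1 distance of 1.46 Å at the product end of the path and an N5-C6 distance of 1.49 Å.

That leaves the question of how far the bonds have come, and for this we need one more convention. Bond orders are Wiberg bond orders in the IAO basis and charges are IAO charges, at B3LYP-D3(BJ)/def2-SVP. The saddle point carries an N3-C1 bond order of 0.31 at the transition state and an N5-C6 bond order of 0.30. In terms of progress, N3-C1 has made 32% of its change in bond order, and N5-C6 has made 31% of its change in bond order. On average the two forming bonds stand at 32% of their change in bond order. The blind forecast that the transition state would be central does not hold: the saddle point is early.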